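`O=[C:3]1[CH2:5][C@@:9](c2ccccc2Cl)(C(F)(F)F)[O:4]1`

The reactant is drawn with a four-membered ring. C3 carries the carbonyl oxygen and is bonded to the methylene C5 and to the ring oxygen O4. C9 closes the ring between C5 and O4, and it also carries an ortho-chlorophenyl ring and a trifluoromethyl group.

What happens to this ring? The reaction as drawn is `O=[C:3]1[CH2:5][C@@:9](c2ccccc2Cl)(C(F)(F)F)[O:4]1>>O=[C:3]=[CH2:5].FC(F)(F)[C:9](c1ccccc1Cl)=[O:4]`. The bonds C5-C9 and O4-C3 break, and C5-C3 and C9-O4 each rise to a double bond.

As drawn, from left to right, this step is a [2+2] cycloreversion of a beta-lactone to a ketene and a carbonyl compound.

What would one expect from the structures alone? The forecaster pictured both ring bonds breaking in concert. It reasoned that the aryl ring and the ring oxygen should ease the fragmentation at C9. It argued that the trifluoromethyl group should hinder it by destabilizing positive character at that carbon.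

How should the two sides compare? The forecaster judged that opening the four-membered ring would roughly offset the loss of two sigma bonds. It expected the step to be endothermic, with ketene a relatively high-energy product. It also thought that the trifluoromethyl group would weaken the carbon-oxygen double bond of the ketone.

How high is the climb, then? Energies are given in electronic energy at ωB97M-V/def2-TZVP//B3LYP-D3(BJ)/def2-SVP in the gas phase, unless something else is named, and a barrier is counted from the reactant at its lowest located minimum. The saddle point stands at a barrier in electronic energy above the reactant at its lowest located minimum at ωB97M-V/def2-TZVP//B3LYP-D3(BJ)/def2-SVP in the gas phase that comes to 62.1 kcal/mol. The blind forecast of 48.0 kcal/mol for the barrier in electronic energy above the reactant at its lowest located minimum at ωB97M-V/def2-TZVP//B3LYP-D3(BJ)/def2-SVP in the gas phase came out 14.1 kcal/mol too low.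

Does that figure depend on the kind of energy? Zero-point vibration brings a barrier in electronic energy with zero-point energy above the reactant at its lowest located minimum at ωB97M-V/def2-TZVP//B3LYP-D3(BJ)/def2-SVP in the gas phase that comes to 59.0 kcal/mol.

The enthalpy of activation is the heat content of the saddle point minus that of the reactant, which adds vibrational and thermal energy to the electronic energy of each.

Its value here is a barrier in enthalpy above the reactant at its lowest located minimum at ωB97M-V/def2-TZVP//B3LYP-D3(BJ)/def2-SVP in the gas phase that comes to 59.6 kcal/mol. Free energy then gives a barrier in free energy (harmonic, 1 atm) above the reactant at its lowest located minimum at ωB97M-V/def2-TZVP//B3LYP-D3(BJ)/def2-SVP in the gas phase that comes to 57.4 kcal/mol. A different treatment of the low modes gives a barrier in free energy (low modes after Grimme, 1 atm) above the reactant at its lowest located minimum at ωB97M-V/def2-TZVP//B3LYP-D3(BJ)/def2-SVP in the gas phase that comes to 58.0 kcal/mol. The change of standard state gives a barrier in free energy (harmonic, 1 M) above the reactant at its lowest located minimum at ωB97M-V/def2-TZVP//B3LYP-D3(BJ)/def2-SVP in the gas phase that comes to 57.4 kcal/mol. Its counterpart is a barrier in free energy (low modes after Grimme, 1 M) above the reactant at its lowest located minimum at ωB97M-V/def2-TZVP//B3LYP-D3(BJ)/def2-SVP in the gas phase that comes to 58.0 kcal/mol.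

Where does the step lead? The calculation reaches a reaction energy in electronic energy between the minima at the two ends of the path at ωB97M-V/def2-TZVP//B3LYP-D3(BJ)/def2-SVP in the gas phase that comes to 32.8 kcal/mol. The geometry's own method yields a reaction energy in electronic energy between the minima at the two ends of the path at B3LYP-D3(BJ)/def2-SVP in the gas phase that comes to 30.4 kcal/mol. The step closes with a reaction energy in electronic energy between the separate, relaxed molecules of the two sides at ωB97M-V/def2-TZVP//B3LYP-D3(BJ)/def2-SVP in the gas phase that comes to 36.8 kcal/mol. As for the reaction energy, the blind forecast of 12.0 kcal/mol for the reaction energy in electronic energy between the separate, relaxed molecules of the two sides at ωB97M-V/def2-TZVP//B3LYP-D3(BJ)/def2-SVP in the gas phase came out 24.8 kcal/mol too low.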